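Looking at `c1c2NC(/C(c2ccc1F)=c1/n(CC[N:5](C)C)c(=O)/c(=C/c2ccc(c(F)c2)F)s1)=O.[CH2:9]([Br:6])C=C>>C1(/c2ccc(F)cc2NC1=O)=c1\s/c(c(=O)n1CC[N+:5]([CH2:9]C=C)(C)C)=C\c1ccc(F)c(F)c1.[Br-:6]`, the forecaster thought first of two neutral molecules that would have to become a charge-separated pair. What happens here is a displacement of halide from an alkyl halide by a tertiary amine. We draw the two partners side by side on the board: N5 of the substrate carries two methyl groups and a chain to the ring system, and C9 of the allyl bromide carries Br6 and the vinyl group.

The forecaster reasoned that this separation of charge would cost energy. Several things should help all the same. Bromide was thought to be a good leaving group with a weak bond to carbon. The forecaster reasoned that the vinyl group would overlap with the p-like orbital at C9 in the transition state and save energy. The forecaster judged the amine a strong, polarisable donor, and it expected the primary carbon C9 to be open to attack. The forecaster argued that the large conjugated framework would stabilise the developing ion pair. The forecaster concluded that these features would bring the barrier down below that of the simplest amine and methyl halide cases.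

The forecaster expected the carbon-bromine bond to be well stretched at the transition state, so that enough charge would have built up for the two ions to attract each other. The forecaster reasoned that the forming N5-C9 bond would stay clearly longer than its final length. It thought that the vinyl group would make the transition state slightly looser than for a methyl halide.

Those are the expectations on the board, and now we turn to the calculation. The energies and coordinates rest on the neural network potential OrbMol v2. To fix our terms, the scale is gas-phase electronic energy, from the separate molecules, if nothing else is said. We ask how high the climb is, and the calculation returns a barrier of 22.1 kcal/mol. The blind guess of 10.0 kcal/mol for the barrier was 12.1 kcal/mol too low. The barrier comes from one initial conformer.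

Next we look at the transition state itself. GFN2-xTB gave the Wiberg bond orders and the charges. The three atoms at the centre show N5-C9-Br6 at 163° in the transition state. The two changing bonds carry N5-C9 with a bond order of 0.38 in the transition state and C9-Br6 with a bond order of 0.42.

Now we come to the lengths, and we take the forming bond. The optimised structures give N5-C9 of length 1.53 Å at the end of the path and N5-C9 measuring 1.94 Å in the transition state. The guess of 2.10 Å for N5-C9 turned out 0.16 Å too long. For the breaking bond we write C9-Br6 measuring 1.96 Å at the path's start beside C9-Br6 of length 2.58 Å at the saddle point. The forecast of 2.45 Å for C9-Br6 was 0.13 Å too short. The potential imitates ωB97M-V with def2-TZVPD.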